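Reactant end of the path, written down for later me. The step as drawn, with labels on the reacting atoms: `CC(C)(C)/[CH:3]=[CH:7]/[N+](=O)[O-].C[C:6](=[O:4])[O:5][OH:1]>>CC(C)(C)[C@@H:3]1[C@@H:7]([N+](=O)[O-])[O:1]1.C[C:6]([OH:4])=[O:5]`.

The step drawn here, read from left to right, is an epoxidation of an alkene by a peracid (the Prilezhaev reaction).

At this end the alkene has C3 and C7 joined by a double bond, with the tert-butyl group on C3 and the nitro group on C7. The peracid has a methyl group on C6, a double bond from C6 to O4 and a single bond from C6 to O5; O5 is joined to O1, and O1 carries H1. On the product side stand `CC(C)(C)[C@H:3]1[O:1][C@@H:7]1[N+](=O)[O-]`, a three-membered ring of two carbons and one oxygen, and `C[C:6](=[O:5])[OH:4]`. Reading the labels across, three bonds form: C3-O1, C7-O1 and H1-O4. Two break: O1-H1 and O1-O5. C3-C7 drops to a single bond, C6-O4 drops to a single bond and O5-C6 rises to a double bond. So O1 leaves O5 and ends up bridging C3 and C7, while H1 moves from O1 to O4. The tert-butyl, nitro and methyl groups stay as drawn.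

To follow all this along the path, two conventions go down here. The level is B3LYP-D3(BJ)/def2-SVP in the gas phase, the energies are given in electronic energy and a barrier is counted from the complex of the two partners, unless something else is named. Bond orders are Wiberg bond orders in the IAO basis and charges are IAO charges.

Where does the transition state lie? The transition state lies at 46% of the stretch of the path in which the bonds change. The bonds to watch there are C3-O1 and O1-O5, with O1-H1 beside them: once 46% of the stretch of the path in which the bonds change lies behind, the electronic energy at B3LYP-D3(BJ)/def2-SVP in the gas phase has come to 27.5 kcal/mol above the complex of the two partners; C3-O1 measures 1.86 Å (bond order 0.43), C7-O1 measures 2.15 Å (0.29), H1-O4 measures 1.57 Å (0.18), O1-H1 measures 1.03 Å (0.67), O1-O5 measures 1.82 Å (0.52). The climb to this saddle point comes out as a barrier that comes to 27.5 kcal/mol in electronic energy above the complex of the two partners at B3LYP-D3(BJ)/def2-SVP in the gas phase. Beside it stands a barrier that comes to 35.5 kcal/mol in electronic energy above the complex of the two partners at ωB97M-V/def2-TZVP//B3LYP-D3(BJ)/def2-SVP in the gas phase.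

Which of the two new bonds on O1 has come further at the transition state? At the transition state, C7-O1 is less advanced than C3-O1. And O1-O5 against O1-H1? At the transition state, O1-H1 is less advanced than O1-O5. How far have the bond changes come overall? Judged by how far the bond changes have come at the transition state, 32% on average (under 40% early, over 60% late), the transition state is early; the per cent of the stretch says where it lies on the way, which is another measure.

The path runs in one stage. Do the bonds change together or one after the other? Along the path C3-O1 and O1-O5 change together, and along the path O1-O5 changes before C7-O1. And H1, on its way between O1 and O4? Along the path H1-O4 lags behind C3-O1, and along the path O1-H1 lags behind O1-O5.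

Now watch O1-H1 and H1-O4: once 99% of the stretch of the path in which the bonds change lies behind, the electronic energy at B3LYP-D3(BJ)/def2-SVP in the gas phase has come to 28.9 kcal/mol below the complex of the two partners; C3-O1 measures 1.42 Å (bond order 0.92), C7-O1 measures 1.57 Å (0.87), H1-O4 measures 0.98 Å (0.74), O1-H1 measures 1.72 Å (0.10), O1-O5 measures 2.34 Å (0.02).

At 99% of that stretch the path is not yet at its end: the energy there lies 21.4 kcal/mol above the minimum at the product end of the path. The whole step has a reaction energy that comes to -50.3 kcal/mol in electronic energy between the minima at the two ends of the path at B3LYP-D3(BJ)/def2-SVP in the gas phase.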